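One bond has to be made and one broken in `COc1cccc[c:2]1[O:6]/[CH:4]=[N:5]/C>>COc1cccc[c:2]1[N:5](C)[CH:4]=[O:6]`: C2-N5 forms and C2-O6 breaks.

The step drawn here, read from left to right, is a Chapman rearrangement.

What stands on the left? It is `C/[N:5]=[CH:4]/[O:6][c:2]1ccccc1OC`, a single molecule, an imidate: a benzene ring joined at its carbon C2 to oxygen O6, and O6 joined in turn to C4, the carbon end of the double bond C4-N5.

What stands on the right? It is `COc1cccc[c:2]1[N:5](C)[CH:4]=[O:6]`, again a single molecule, a formamide and an isomer of the imidate. The ring is joined at C2 to nitrogen N5, and neither side carries a formal charge.

How do the bonds at C4 change? O6-C4 rises to a double bond. C4-N5 drops to a single bond. The carbonyl group of the formamide is the pair C4 and O6.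

How many neighbours does each of the two heteroatoms have? O6 has two bonded neighbours on the left and one on the right; N5 has two on the left and three on the right.

What sits at the reacting atoms? C2 itself carries no hydrogen, and the ring carbon next to it carries a methoxy group. C4 carries a hydrogen, N5 a methyl group.

A reaction energy here is the product side's energy less the reactant side's, taken between the reactant and the product, each at its lowest located minimum; energies, geometries and harmonic frequencies alike come from B3LYP-D3(BJ)/def2-SVP, gas phase; the class is one in which one molecule becomes another; free energies are for ideal gases at 298.15 K, each species at 1 atm.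

In electronic energy the reaction energy is -22.7 kcal/mol, in free energy -22.0 kcal/mol: this step's correction comes to +0.7 kcal/mol.

The entropy term alone comes to +0.1 kcal/mol: as many molecules leave as entered, and what changes is mostly vibration; the rest of the correction, +0.6 kcal/mol, is zero-point energy and thermal enthalpy.

Whatever the class, over 14,077 computed steps in which one molecule becomes another, the largest with 26 non-hydrogen atoms, 0.0 kcal/mol is the median correction, and from -1.7 kcal/mol to +2.8 kcal/mol lie four in five; a step of an unknown class can go by its electronic reaction energy alone, give or take 2.8 kcal/mol.

For the 151 steps counted in this class alone the correction has a median of +1.0 kcal/mol and spans +0.4 kcal/mol to +1.9 kcal/mol in four cases of five; this step lies inside that range.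

For a further step of the class: add 1.0 kcal/mol to its electronic reaction energy to obtain the one in free energy; margin 0.9 kcal/mol, as far as that range reaches from the median; neither margin says how accurate a reaction energy is at this level: each measures the spread of the correction.

Here the rule by the count of molecules leaves -22.7 kcal/mol as it stands, and the calculation gives -22.0 kcal/mol: a gap of 0.7 kcal/mol, inside that rule's margin of 2.8 kcal/mol.

By the class's rule the estimate is -22.7 kcal/mol plus 1.0 kcal/mol, or -21.7 kcal/mol: a gap of 0.3 kcal/mol to the computed -22.0 kcal/mol, inside that rule's margin of 0.9 kcal/mol; here the class's rule comes nearer.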